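A: On seeing `[CH2:8]=[C:4](C)[CH:9](O)[OH:1]` and `C/[C:4](=[CH:9]\O)[CH2:8][OH:1]`, the forecaster thought of a hydroxyl group shifting over an allylic frame. It pictured O1 bridging the two outer carbons in a small ring.

B: What do the drawn structures themselves say?

A: In the reactant O1 is bonded to C9, which carries a second hydroxyl group. C4 bears the methyl group and is doubly bonded to the methylene carbon C8. In the product O1 is bonded to C8. So C8-O1 forms and C9-O1 breaks. C8-C4 drops to a single bond, and C4-C9 rises to a double bond.

B: And the height of the barrier, in the forecaster's view?

A: The forecaster reasoned that a four-centre shift could not keep its orbital phases matched, so the barrier should be high. It thought the second hydroxyl group would help a positive charge building on C9. It thought the methyl group would help the allylic fragment. Neither was expected to change the height by much.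

B: What about the position of the saddle point?

A: The forecaster judged the two sides to be close in energy, so the transition state should be central. The forecaster expected O1 at almost equal distances from C8 and C9. It guessed the breaking bond would be marginally the shorter one, because the forecaster thought the more substituted carbon would keep hold of the departing oxygen.

B: Then let us turn to the calculation.

The saddle point and the energies are the RGD1 data set's: electronic energies at B3LYP-D3/TZVP in the gas phase, each side as the set optimised it. The set assigned the saddle point to this reaction with a trained classifier and reports no path followed from it at a DFT level. Bond orders (Wiberg, IAO basis) and IAO charges are ours, at B3LYP-D3(BJ)/def2-SVP on the set's geometries.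

A: The reacting atoms form a ring of four atoms at the saddle point. In the optimised geometry we find C8-O1 at 2.22 Å at the transition state.

B: For that forming bond, the forecast of 2.05 Å for C8-O1 came out 0.17 Å too short.

A: The other contact of the oxygen appears as C9-O1 at 2.28 Å.

B: The forecast of 1.98 Å for C9-O1 came out 0.30 Å too short. How do the two lengths compare?

A: C8-O1 at the transition state, 2.22 Å, is shorter than C9-O1, 2.28 Å. So the guess that the breaking bond would be the shorter one did not hold.

B: And the bond orders?

A: To the oxygen there is a C8-O1 bond order of 0.38 at the transition state and a C9-O1 bond order of 0.32. The carbon frame has a C8-C4 bond order of 1.51 and a C4-C9 bond order of 1.33.

B: How far has each carbon-oxygen bond come?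

A: As shares: C8-O1 has made 38% of its change in bond order, and C9-O1 has made 67% of its change in bond order. The two forming and breaking bonds have made 53% of their change in bond order on average.

B: On where the saddle point lies, the blind forecast that the transition state would be central holds: the transition state is central. Now the energies.

A: Between the two sides the calculation gives a reaction energy of 4.7 kcal/mol. At this level the two sides lie further apart in energy than the forecaster judged. The way back has a reverse barrier of 54.6 kcal/mol above the product. The forward climb comes out as a barrier of 59.3 kcal/mol above the reactant.

B: Against that number, the blind forecast of 47.0 kcal/mol for the barrier came out 12.3 kcal/mol too low.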